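`N#[C:4][C@H:8](O)[C:1](=O)[OH:9]`

Let us put the bonds on the board. O9-C4 forms. C8-C4 breaks. C1-O9 breaks. The molecule we start from is `N#[C:4][C@H:8](O)[C:1](=O)[OH:9]`, and what comes out is `O=[C:1]=[CH:8]O` and `N#[C:4][OH:9]`.

Now we read the drawing. C8 is the carbon in the middle. It carries a hydroxyl group, the cyano carbon C4 and the carboxyl carbon C1. O9 is the hydroxyl oxygen of the acid group, bonded to C1. In the products O9 still carries its hydrogen, and it is now attached to C4. C8-C1 gains double-bond character, as the drawn ketene fragment shows. The reacting atoms C1, C8, C4 and O9 form a ring of four atoms at the transition state.

What is open? How high is the climb? Where on the path does the transition state lie? And does the cyano carbon leave C8 while O9 arrives, or is there a sequence?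

We need two conventions for what comes next. For the energies, unless something else is named, an energy here is an electronic energy at B3LYP-D3(BJ)/def2-SVP in the gas phase, and a barrier is counted from the minimum at the reactant end of the path. For the bonds, bond orders are Wiberg bond orders in the IAO basis.

We walk the path from the reactant end and watch three distances in the four-membered ring: O9 to its new partner C4, O9 to its old partner C1, and C4 to C8. In the calculation, 24% into the stretch of the path in which the bonds change, the electronic energy at B3LYP-D3(BJ)/def2-SVP in the gas phase stands at 68.7 kcal/mol above the minimum at the reactant end of the path; O9-C4 is 1.82 Å long (bond order 0.28), C8-C4 is 1.49 Å long (0.95), C1-O9 is 1.76 Å long (0.63).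

Next we ask where the top is. On the computed path the transition state comes at 41% of the stretch of the path in which the bonds change. For the height, the saddle point stands for an 83.1 kcal/mol barrier in electronic energy above the minimum at the reactant end of the path at B3LYP-D3(BJ)/def2-SVP in the gas phase. A single-point energy on the same geometry yields an 84.0 kcal/mol barrier in electronic energy above the minimum at the reactant end of the path at ωB97M-V/def2-TZVP//B3LYP-D3(BJ)/def2-SVP in the gas phase.

Beyond the top, the thing to look at is the link from C8 to the cyano carbon, beside the two bonds at O9. We take a point on the product side, where 75% into the stretch of the path in which the bonds change, the electronic energy at B3LYP-D3(BJ)/def2-SVP in the gas phase stands at 68.2 kcal/mol above the minimum at the reactant end of the path; O9-C4 is 1.35 Å long (bond order 1.03), C8-C4 is 1.84 Å long (0.44), C1-O9 is 2.58 Å long (0.03).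

That leaves the question of sequence for the two bonds at C4, the one to O9 and the one to C8. How are they placed against each other? The computed bond orders settle this: along the path O9-C4 changes before C8-C4.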